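`O=[S:5]1(=O)[CH2:4][CH:6]=[CH:8][C:3](c2ccc(F)cc2)=[CH:9][CH2:2]1`

C4-S5 and C2-S5 have to break in `O=[S:5]1(=O)[CH2:4][CH:6]=[CH:8][C:3](c2ccc(F)cc2)=[CH:9][CH2:2]1>>O=[S:5]=O.Fc1ccc(/[C:3](=[CH:8]/[CH:6]=[CH2:4])[CH:9]=[CH2:2])cc1`, and no pair of atoms that is unbonded in the reactant has to bond: what does this step do to the structure, and how high is its barrier?

The step drawn here, read from left to right, is a cheletropic loss of sulfur dioxide from a 2,7-dihydrothiepine 1,1-dioxide to a hexa-1,3,5-triene whose middle double bond is cis along the chain.

The reactant `O=[S:5]1(=O)[CH2:4][CH:6]=[CH:8][C:3](c2ccc(F)cc2)=[CH:9][CH2:2]1` is a seven-membered ring made up of S5, C4, C6, C8, C3, C9 and C2. S5 carries two oxygen atoms, each by a double bond, and its two ring bonds go to C4 and C2, both methylene carbons. The ring has two carbon-carbon double bonds, C6-C8 and C3-C9, joined through the single bond C8-C3. C6, C8 and C9 each bear one hydrogen. C3 is the one substituted ring carbon: besides its bonds to C8 and C9 it bears a phenyl ring with fluorine in the para position.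

When C4-S5 and C2-S5 break, S5 leaves as sulfur dioxide `O=S=O` and the seven-membered ring opens to the carbon chain of the triene `[CH2:4]=[CH:6]/[CH:8]=[C:3](\[CH:9]=[CH2:2])c1ccc(F)cc1`. Along that chain, C4-C6 rises to a double bond, C8-C3 rises to a double bond and C9-C2 rises to a double bond, while C6-C8 drops to a single bond and C3-C9 drops to a single bond. C4 and C2 are now terminal methylene ends, each bonded to one carbon and two hydrogens, and the aryl-bearing C3 now stands in the middle double bond of the chain, with C8 as its partner.

The geometries come from B3LYP-D3(BJ)/def2-SVP; the barriers, electronic energies in the gas phase, count from the reactant at its lowest located minimum. The barrier of this step: 23.4 kcal/mol at B3LYP-D3(BJ)/def2-SVP; 40.2 kcal/mol at ωB97M-V/def2-TZVP; the move, +16.8 kcal/mol. The class's own record, 109 steps computed alike: a median move of +16.9 kcal/mol, eight of ten from +16.1 kcal/mol to +17.3 kcal/mol: this step lies inside that span. Take the barrier at B3LYP-D3(BJ)/def2-SVP of a next step computed alike and add the median of its class; the barrier at ωB97M-V/def2-TZVP should lie within 0.8 kcal/mol of that: it held in eight of ten or more of these steps. Taken as it is, this step's barrier at B3LYP-D3(BJ)/def2-SVP misses the one at ωB97M-V/def2-TZVP by 16.8 kcal/mol; once the median is added the distance is 0.1 kcal/mol (the sum: 40.3 kcal/mol): within the allowance. This step belongs to the 109 steps counted.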